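`N#C[C:1]#[N+:5][O-:9].COC(=O)[C:3]1=[CH:7]CCC1=O`

A cyano group sits on C1, the carbon end of the three-atom chain C1, N5, O9 in `N#C[C:1]#[N+:5][O-:9]`. C1 is joined to N5 by a triple bond, N5 carries a formal positive charge, and the terminal O9 carries a formal negative charge. In `COC(=O)[C:3]1=[CH:7]CCC1=O`, C3 carries a methyl ester group and is bonded to the ketone carbonyl carbon of the ring. C7, the other carbon of the ring double bond, carries one hydrogen and is bonded to a ring methylene carbon. This second molecule is a cyclopentenone: its ring has five carbons, namely the two of the double bond, the ketone carbon and two methylene carbons. The ends of the three-atom chain add across the ring double bond, and two bonds form. C1-C7 forms between the cyano-bearing carbon and the hydrogen-bearing ring carbon, and O9-C3 forms between the terminal oxygen and the ester-bearing ring carbon. C1-N5 drops to a double bond, and C7-C3 drops to a single bond. The reacting atoms make up a ring of five atoms in the transition state. The product, `COC(=O)[C@@:3]12C(=O)CC[C@@H:7]1[C:1](C#N)=[N:5][O:9]2`, is a bicycle of two five-membered rings fused at a shared carbon-carbon bond. The new ring runs through C3, O9, N5, C1 and C7. The cyano group stays on C1, now a ring carbon. The ester group stays on C3, which carries no hydrogen and is bonded to O9, C7, the ketone carbon and the ester carbon. C7 keeps its hydrogen and its ring methylene neighbour. C3 and C7 are drawn as stereocentres.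

This reaction's class has a card, which rests on 31 reactions of our own computing; each is, as drawn, a 1,3-dipolar cycloaddition of a nitrile oxide to an alkene, and has a path that joins its two ends; all of them pair a nitrile oxide with a cyclic enone, come from parent structures in which the group on the nitrile oxide's carbon and the group on the double-bond carbon beside the carbonyl carbon of the cyclopentenone are varied, and have 13 to 17 non-hydrogen atoms in all. At ωB97M-V/def2-TZVP//B3LYP-D3(BJ)/def2-SVP in the gas phase, all energies are electronic; a barrier counts from the separated molecules. The card's barriers have a median of 11.9 kcal/mol; eight of ten lie between 7.8 kcal/mol and 14.8 kcal/mol. The card's test on itself: each member is left out in turn and given the median of the others; the mean absolute error is 2.2 kcal/mol, and 58% of the estimates lie within two kcal/mol. This reaction's own estimate, made without it, is 11.7 kcal/mol. Its calculated barrier is 12.9 kcal/mol. That lies inside the span of the card's middle eight tenths. The estimate is 1.2 kcal/mol too low; this miss is smaller than the card's mean error, 2.2 kcal/mol. At the saddle point, for C1-C7 the card's middle eight tenths run from 2.10 Å to 2.29 Å, the card's estimate is 2.20 Å, the calculated length 2.11 Å; for O9-C3 the card's middle eight tenths run from 2.11 Å to 2.58 Å, the card's estimate is 2.36 Å, the calculated length 2.42 Å. By how far its bonds have changed, this is an early transition state.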